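The bonds to make and to break can be read straight off the drawing: `N#CC[C:4]#[N+:6][S-:1].C/[N:5]=[CH:3]/CC(F)(F)F>>C[N:5]1[C:4](CC#N)=[N:6][S:1][C@H:3]1CC(F)(F)F`. C4-N5 and S1-C3 form. Nothing drawn breaks outright. C4-N6 is triple on the left and double on the right, and N5-C3 drops to a single bond. The step drawn here, read from left to right, is a 1,3-dipolar cycloaddition of a nitrile sulfide to an imine. Partner A is `N#CC[C:4]#[N+:6][S-:1]`, which bears S1, C4 and N6, and partner B is `C/[N:5]=[CH:3]/CC(F)(F)F`, which bears C3 and N5.

Now the groups around the reacting atoms. In partner A, C4 carries a methylene that bears the cyano group, N6 has the formal positive charge, and S1, bonded only to N6, has the formal negative charge. In partner B, N5 carries a methyl group, and C3 carries a methylene that bears the trifluoromethyl group. The product, `CN1C(CC#N)=NS[C@H]1CC(F)(F)F`, holds a five-membered ring.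

That leaves several open questions. How far has each new bond come at the transition state? Which partner gives up electrons? What does it cost to bend each partner into shape? How high is the climb, and where does the step end?

Take the geometry. The optimised saddle point, with a single imaginary frequency of 294i cm-1, has C4-N5 at 2.03 Å and S1-C3 at 2.97 Å at the transition state. In the product, the calculation has C4-N5 at 1.39 Å at the product end of the path and S1-C3 at 1.86 Å. Which bond carries the motion across the saddle point? Of the stretching of the two forming bonds in the imaginary mode, C4-N5 makes up 90%.

Lengths alone give no measure of progress, so bond orders come next. By bond order is meant the Wiberg bond order in the IAO basis, by charge the IAO charge, at B3LYP-D3(BJ)/def2-SVP. The bond order of C4-N5 at the transition state, 0.32, is larger than that of S1-C3, 0.16. C4-N5 stands at 28% of its change in bond order at the transition state, and S1-C3 stands at 16% of its change in bond order. The two multiple bonds in the reacting ring show C4-N6 with a bond order of 2.20 and N5-C3 with a bond order of 1.75. The two forming bonds have made 22% of their change in bond order on average, and the transition state is early.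

Next comes the flow of electrons. Partner B has given up 0.11 e of charge at the transition state, and partner A has taken up 0.11 e of charge at the transition state. N5 holds -0.28 e on N5 at the reactant end of the path and then -0.21 e on N5 at the transition state. Do the frontier orbitals single out one direction? The gap from the HOMO of partner A to the LUMO of partner B at B3LYP-D3(BJ)/def2-SVP, 5.9 eV, and the gap from the HOMO of partner B to the LUMO of partner A at B3LYP-D3(BJ)/def2-SVP, 6.0 eV, are about the same.

Then there is the energy. The level is B3LYP-D3(BJ)/def2-TZVP//B3LYP-D3(BJ)/def2-SVP in the gas phase and the energies are given in electronic energy, unless something else is named; a barrier is counted from the complex of the two partners. For the cost of bending, the electronic distortion energy of partner A at B3LYP-D3(BJ)/def2-SVP in the gas phase, 13.0 kcal/mol, is larger than that of partner B, 3.9 kcal/mol. Beside this cost the calculation sets an electronic interaction energy of -22.7 kcal/mol between the two distorted partners at the transition state at B3LYP-D3(BJ)/def2-SVP in the gas phase.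

How high is the climb? The step needs a barrier in electronic energy above the complex of the two partners at B3LYP-D3(BJ)/def2-TZVP//B3LYP-D3(BJ)/def2-SVP in the gas phase that comes to 8.2 kcal/mol. And where does it end? The calculation arrives at a -33.1 kcal/mol reaction energy in electronic energy between the minima at the two ends of the path at B3LYP-D3(BJ)/def2-TZVP//B3LYP-D3(BJ)/def2-SVP in the gas phase. On the same geometries the more reliable ωB97M-V/def2-TZVP puts this step's reaction energy about 10 kcal/mol lower than B3LYP-D3(BJ)/def2-TZVP does, which would make it about -43 kcal/mol.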